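`CCC(=O)[C:3](=[CH2:1])[CH2:2][Se@@:7](C)=[O:5]>>CCC(=O)[C:3]([CH2:1][O:5][Se:7]C)=[CH2:2]`

`CC(C)(C)O[C:3](=[CH2:1])[CH2:2][Se@@:7](C)=[O:5]>>CC(C)(C)O[C:3]([CH2:1][O:5][Se:7]C)=[CH2:2]`

The pair shown is made of two reactions of a single class: each time, from left to right as drawn, a [2,3]-sigmatropic rearrangement of an allylic sulfoxide or selenoxide (the Mislow-Evans type).

A single change separates the two structures: the propanoyl member carries a propanoyl group on C3, and the tert-butoxy member carries a tert-butoxy group there. On the left-hand side of each reaction stands a selenoxide. Its C3 is double-bonded to the methylene carbon C1 and single-bonded to the methylene carbon C2; C2 is bonded to the selenium atom Se7, and Se7 bears a methyl group and a doubly bonded oxygen, O5. On the right-hand side, the same atoms form the chain C2, C3, C1, O5, Se7, with C2 as the terminal methylene. For both reactions the drawing shows the same bond changes. C1-O5 forms, as a new bond that the left-hand side lacks. C2-Se7 breaks. C3-C2 rises to a double bond. C1-C3 drops to a single bond. Se7-O5 drops to a single bond. The changed group sits on C3 on each side, directly on an atom whose bonds change. The propanoyl group is attached there through its carbonyl carbon, the tert-butoxy group through its oxygen. C1 and C2 are next to C3, and O5 and Se7 lie beyond them.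

One definition serves both members: right-hand side less left-hand side, taken between the reactant and the product, each at its lowest located minimum; the level B3LYP-D3(BJ)/def2-SVP and the gas phase are common to the four reaction energies; a difference of 1.0 kcal/mol or less is too close to call; above that, the lower reaction energy is the more negative or less positive one; the four numbers rest on the structures optimised at B3LYP-D3(BJ)/def2-SVP, on which the harmonic frequencies are computed at the same level; free energy is meant at 298.15 K, with each molecule as an ideal gas at 1 atm. For the reaction energy in electronic energy the calculation returns -15.6 kcal/mol for the propanoyl member and -16.8 kcal/mol for the tert-butoxy member: a difference of 1.2 kcal/mol, and the tert-butoxy member lies lower. The reaction energies in free energy are -14.9 kcal/mol (the propanoyl member) and -16.3 kcal/mol (the tert-butoxy member); the two differ by 1.4 kcal/mol, with the tert-butoxy member the lower. Subtracting the propanoyl member's reaction energy from the tert-butoxy member's gives the energy of a formal exchange: the tert-butoxy member's reaction forwards, the propanoyl member's backwards. The step from electronic energy to free energy changes the reaction energy of the propanoyl member by +0.7 kcal/mol and that of the tert-butoxy member by +0.5 kcal/mol: the difference goes from -1.2 kcal/mol to -1.4 kcal/mol, a change of 0.2 kcal/mol. In this class, where 66 pairs of 59 reactions are counted, a reaction energy shifts by 0.5 kcal/mol in the median, a difference by 0.5 kcal/mol (sizes only); eight in ten differences change by 0.9 kcal/mol at most; ranking is possible in electronic energy for 39 pairs: in free energy the ranking comes out the same in 33, opposite in none, too close to call in 6; this pair is one of the pairs counted for the class. In the case of one more pair from this class, the difference in free energy can be put equal to the one in electronic energy, a rule that is off by 0.9 kcal/mol or less eight times out of ten; of the 39 ranked pairs the ranking survives in 33; here the difference is no steadier than a single reaction energy, whose median shift is 0.5 kcal/mol against 0.5 kcal/mol; what is measured is the change of the kind of energy, not the error of the harmonic treatment. In this pair the difference changes by 0.2 kcal/mol, within the rule's 0.9 kcal/mol; the ranking is the same both times: the tert-butoxy member lies lower in electronic energy and in free energy.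

How often such an estimate holds was counted on some computed cases of the class; for further cases it may hold less often.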